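`CC(C)(C)[N:4]=[N+:7]=[N-:2].NC(=O)[CH:9]=[CH2:3]>>CC(C)(C)[N:4]1[N:7]=[N:2][C@H:9](C(N)=O)[CH2:3]1`

`C[N:4]=[N+:7]=[N-:2].NC(=O)[CH:9]=[CH2:3]>>C[N:4]1[N:7]=[N:2][C@H:9](C(N)=O)[CH2:3]1`

The pair shown is made of two reactions of a single class: each time, from left to right as drawn, a 1,3-dipolar cycloaddition of an azide to an alkene.

The single change between the two structures is the group on N4: a tert-butyl group in the tert-butyl member, a methyl group in the methyl member. The left-hand side of each reaction holds two separate molecules. One is an azide, a chain of the three nitrogen atoms N4, N7 and N2 joined by double bonds, with a formal positive charge on N7 and a formal negative charge on N2. The other is an alkene with a double bond C3-C9, in which C3 is a terminal methylene carbon and C9 carries a carboxamide group. The right-hand side holds one molecule, built on a five-membered ring of N4, N7, N2, C9 and C3, and the formal charges are gone. In both members two bonds form, N4-C3 and N2-C9. N4-N7 drops to a single bond, and C3-C9 drops to a single bond. The changed group sits directly on N4, an atom whose bonds change: on the left-hand side N4 is the end of the nitrogen chain, and on the right-hand side it is a ring atom bonded to N7 and C3. The group is attached through carbon in both members; that carbon carries three methyl groups in the tert-butyl member and three hydrogen atoms in the methyl member.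

Lower means further towards the negative; at 1.0 kcal/mol or less apart, two reaction energies are too close to call; neither the kind of energy nor the level changes: each number is an electronic reaction energy at B3LYP-D3(BJ)/def2-SVP; in the solvent model no structure is relaxed again: reactants and products stand as optimised in the gas phase; for both members the reaction energy is taken between the separate, relaxed molecules of the two sides, right-hand side less left-hand side. In the gas phase, -29.8 kcal/mol is computed as the reaction energy of the tert-butyl member, -31.9 kcal/mol as that of the methyl member; the methyl member's reaction energy is the lower of the two, by 2.1 kcal/mol. In a conductor-like polarizable continuum model of toluene the tert-butyl member shows a reaction energy of -28.7 kcal/mol, the methyl member one of -30.8 kcal/mol; the two differ by 2.1 kcal/mol, with the methyl member the lower. On paper, the methyl member's reaction forwards and the tert-butyl member's backwards add up to an exchange, whose energy is the methyl member's reaction energy less the tert-butyl member's. From the gas phase to the conductor-like model of toluene, +1.1 kcal/mol is the shift of the tert-butyl member's reaction energy and +1.1 kcal/mol that of the methyl member's; the difference is -2.1 kcal/mol both times: unchanged to the tenth. For 837 counted pairs from 758 reactions of the class, the median shift of a reaction energy is 0.5 kcal/mol in size, the median change of a difference 0.3 kcal/mol; eight in ten differences change by 0.7 kcal/mol or less; 574 pairs can be ranked in the gas phase, and in the conductor-like model of toluene the ranking is unchanged in 541, reversed in none and lost, as too close, in 33; this pair was itself counted for the class. On a further pair from this class, estimate the difference in the conductor-like model of toluene by the one in the gas phase; eight times out of ten the two lie within 0.7 kcal/mol; the lower member stays the lower in 541 of 574 pairs that can be ranked; a difference changes by 0.3 kcal/mol in the median, a reaction energy on its own shifts by 0.5 kcal/mol: more, though not twice as much; agreement between the two settings is counted; the accuracy of the continuum model is a separate matter. In this pair the difference is the same to the tenth at both settings, within the rule's 0.7 kcal/mol; the methyl member stays the lower member, in the gas phase and in the conductor-like model of toluene.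

How often such an estimate holds was counted on some computed cases of the class; for further cases it may hold less often.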